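`O=[CH:4][CH2:3][CH2:7][CH2:1][OH:8]>>[CH2:3]=[CH2:7].O=[CH2:4].[O:8]=[CH2:1]`

As drawn, a four-carbon chain carries an aldehyde group at one end and a hydroxyl group at the other, and it falls apart into ethene and two molecules of formaldehyde. One bond forms, C4-H8. Three bonds break: O8-H8, C1-C7 and C3-C4. The reacting atoms make up a ring of six at the transition state. In the calculation, where the path ends, the product molecules lie side by side in one complex.

Bond by bond, the Wiberg order (IAO basis, at B3LYP-D3(BJ)/def2-SVP) at the reactant end of the path, then at the transition state, then at the product end: C4-H8 0.01, 0.54, 0.90; O8-H8 0.85, 0.33, 0.01; C1-C7 1.00, 0.50, 0.01; C3-C4 1.00, 0.29, 0.00; O8-C1 0.98, 1.40, 1.96; C7-C3 1.00, 1.45, 2.02.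

C3-C4 joins the aldehyde carbon to its neighbouring methylene group, and C1-C7 joins the hydroxyl-bearing carbon to the other inner methylene group. Between these two bonds of the carbon chain the computed orders set the range: of the bonds that form or break, C3-C4, which breaks, has come furthest at the transition state, 71% of its change in bond order, and C1-C7, which breaks, least, 51%.

A synchronicity of 1 would mean that the bonds that form or break (C4-H8, O8-H8, C1-C7 and C3-C4) have all gone through the same share of their change in bond order at the transition state; it is 0.94, and the bonds that only change their order are not counted in it.

The transition state has a single imaginary frequency of 1118i cm-1; of the stretching of the four forming and breaking bonds in that mode O8-H8 makes up the largest share, 54%.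

The IAO charges on the named atoms, at B3LYP-D3(BJ)/def2-SVP, in e, again at the reactant end of the path, the transition state and the product end: H8 0.35, 0.21, 0.12; O8 -0.54, -0.44, -0.36; C1 -0.03, 0.03, 0.15; C7 -0.24, -0.30, -0.28; C3 -0.29, -0.23, -0.27; C4 0.27, 0.14, 0.14.

H8 is the hydroxyl hydrogen of the drawing, bonded to O8 in the reactant and to carbon in the formaldehyde that it ends up in. C4 is the aldehyde carbon, which keeps its own oxygen and hydrogen throughout and exchanges its bond to the chain for the bond to the former H8. For these two atoms the computed charges show that among the named atoms H8 and C4 have become more negative on the way to the transition state, by 0.14 e and 0.13 e, more than any other.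

Added up over the changing bonds that end at one atom, the Wiberg orders at the reactant end of the path, at the transition state and at the product end come to: H8 (C4-H8 and O8-H8): 0.86, 0.87, 0.91, the same within 0.10 at all three; C4 (C4-H8 and C3-C4): 1.01, 0.83, 0.90, at the transition state neither lowest nor highest by as much as 0.10.

For the fragmentation of the chain through the ring that holds H8, the calculation gives a 98.0 kcal/mol barrier in electronic energy above the minimum at the reactant end of the path at ωB97M-V/def2-TZVP//B3LYP-D3(BJ)/def2-SVP in the gas phase.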